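A forecaster given this step had the drawn structures and the list of changing bonds before it, and no calculated number. The reaction as drawn is `C(n1cncc1COCc1c(cc(C#N)cc1)-[c:9]1[cH:2][c:8](ccc1)NC(C)=O)c1ccc(cc1)C#N.[CH3:7]>>c1(cncn1Cc1ccc(C#N)cc1)COCc1c(cc(cc1)C#N)[C:9]1C=CC=[C:8](NC(C)=O)[C@H:2]1[CH3:7]`. The change drawn is an addition of a small carbon radical to a carbon of a six-membered aromatic ring. In the substrate, C2 carries a hydrogen and stands between C8, which bears the acetamido nitrogen, and C9, which bears the aryl group. The new bond C2-C7 forms between that ring carbon and the carbon of the methyl radical. In the product as drawn, C9-C2 and C8-C2 each drop to a single bond.

The forecaster expected the strong new carbon-carbon bond to make up for much of what the ring gives up. It reasoned that the transition state should be early. The forecaster argued that the spin of the adduct would spread over C8, C9 and the ring carbon para to C2. It reasoned that the aryl group on C9 could delocalize that spin if it twisted toward the ring plane. It expected the ortho substituent of the biaryl unit to resist that twist. The forecaster thought the acetamido nitrogen could also donate into the radical system. Both effects were expected to lower the barrier a little. The forecaster reasoned that an early transition state should feel only a fraction of the product stabilization. It judged that the small methyl radical would pay only a slight penalty at the flanked C2. It expected zero-point energy to add slightly to the electronic barrier. The forecaster reasoned that the main contribution to the free energy barrier would be the entropy lost when two separated species combine. It expected new soft modes to offset that loss in part. Because the transition state should be early, the forecaster expected C2-C7 to remain long there.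

For the calculated numbers, counting starts at the isolated molecules, with gas-phase free energy (low modes after Grimme, at 298 K and 1 atm). OrbMol v2 (a neural network potential) provided structures and energies. The two sides of the step differ by a -5.3 kcal/mol reaction energy between the isolated, relaxed molecules of the two sides. The addition faces a 16.9 kcal/mol barrier. The blind forecast of 17.0 kcal/mol for the barrier lay 0.1 kcal/mol too high. The path was traced from a single initial conformer.

The ring bonds come next, and the computation returns a C9-C2 separation of 1.39 Å at the reactant end and a C8-C2 distance of 1.39 Å at the reactant end of the path. Then come a C9-C2 distance of 1.41 Å in the transition state and a C8-C2 distance of 1.41 Å in the transition state. The product has C9-C2 at 1.51 Å at the product end of the path and a C8-C2 distance of 1.50 Å at the path's end. The new bond shows C2-C7 of length 1.55 Å at the path's end. The optimised saddle point has C2-C7 measuring 2.19 Å in the transition state. The forecast of 2.30 Å for C2-C7 proved 0.11 Å too long. The potential was fitted to ωB97M-V/def2-TZVPD. To match DFT on steps of this kind, the energy of the separated reactants was raised by four tenths of a kcal/mol.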